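Question: follow the step `O=[c:3]1[o:4][c:5](C(F)(F)F)[n:9][n:7]1C1CC1>>O=[C:3]=[O:4].FC(F)(F)[C:5]#[N+:9][N-:7]C1CC1` along its path, and state how high its barrier is and where its transition state lies.

The central ring of `O=[c:3]1[o:4][c:5](C(F)(F)F)[n:9][n:7]1C1CC1` is five-membered. C3 carries the carbonyl oxygen and is bonded to O4 and N7. C5 bears the trifluoromethyl group and is bonded to O4 and N9, while N7 bears the cyclopropyl group and is bonded to N9. As drawn, from left to right, this step is a loss of carbon dioxide from a 1,3,4-oxadiazol-2(3H)-one to a nitrile imine. Two bonds break, C5-O4 and N7-C3, and no bond forms. C3 leaves with O4 and the carbonyl oxygen as `O=C=O`, and C5, N9 and N7 remain with their groups as `FC(F)(F)C#[N+][N-]C1CC1`.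

The forecaster reasoned that C5-O4 would lengthen first because charge could be parked best that way. Breaking that bond would leave negative charge shared between O4 and the carbonyl oxygen, and the lone pair of N9 would support a positive end on C5. Breaking N7-C3 first would put negative charge on a nitrogen next to another nitrogen, which would be much less comfortable. The forecaster judged that the trifluoromethyl group would resist a cation on C5 but that the nitrogen lone pairs would outweigh it. N7-C3 would then follow after the transition state, and the forecaster concluded that the path would run in two stages through a single saddle. The forecaster expected a late transition state because both fragments would be stable closed-shell molecules (a mistaken reason: by Hammond's postulate stable products point to an early transition state, and the nitrile imine is a reactive dipole). C5-O4 should by then be largely broken, and N7-C3 should be clearly stretched. The forecaster reasoned that the barrier would be paid by the two cleavages and by the ring's lost delocalization.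

For the energies, what follows is electronic energy at B3LYP-D3(BJ)/def2-SVP in the gas phase, with each barrier counted from the minimum at the reactant end of the path, wherever nothing else is named. By bond order is meant the Wiberg bond order in the IAO basis.

The bonds to watch are C5-O4 and N7-C3: the point at 51% of the stretch of the path in which the bonds change has an electronic energy at B3LYP-D3(BJ)/def2-SVP in the gas phase of 59.9 kcal/mol above the minimum at the reactant end of the path, with 2.18 Å for C5-O4 (bond order 0.27), 1.77 Å for N7-C3 (0.53).

Where does the transition state lie? 56% of the stretch of the path in which the bonds change lies before the transition state. The blind forecast that the transition state would be late holds: early or late is judged here by the bond orders: on average the two breaking bonds have come 71% of their way at the transition state (early under 40%, late over 60%), which makes it late; the place on the way, in per cent of the stretch, is a second measure.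

How high is the climb? The calculation gives a barrier that comes to 67.5 kcal/mol in electronic energy above the minimum at the reactant end of the path at ωB97M-V/def2-TZVP//B3LYP-D3(BJ)/def2-SVP in the gas phase, and beside it stands a barrier that comes to 60.3 kcal/mol in electronic energy above the minimum at the reactant end of the path at B3LYP-D3(BJ)/def2-SVP in the gas phase. The blind forecast of 37.0 kcal/mol for the barrier in electronic energy above the minimum at the reactant end of the path at B3LYP-D3(BJ)/def2-SVP in the gas phase proved 23.3 kcal/mol too low.

Do C5-O4 and N7-C3 change together or one after the other? The blind forecast that C5-O4 would change before N7-C3 along the path has the numbers leaning its way: they put C5-O4 ahead, though not by enough on every measure for a firm call. As for the shape of the path, the forecast that the path would run in two stages does not hold: along the path the bonds change in one stage.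

Now back to C5-O4 and N7-C3: the point at 97% of the stretch of the path in which the bonds change has an electronic energy at B3LYP-D3(BJ)/def2-SVP in the gas phase of 50.2 kcal/mol above the minimum at the reactant end of the path, with 2.67 Å for C5-O4 (bond order 0.02), 2.25 Å for N7-C3 (0.11).

The path goes on beyond the point at 97% of that stretch: the energy there is still 12.9 kcal/mol above the minimum at the product end of the path. The step as drawn has a reaction energy of 37.3 kcal/mol in electronic energy between the minima at the two ends of the path at B3LYP-D3(BJ)/def2-SVP in the gas phase.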